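Read `N/C([N:9]=[O:5])=[C:1](\N)[CH3:6]` as drawn. C1 is one end of a carbon-carbon double bond and bears an amino group and the methyl carbon C6. The other alkene carbon bears a second amino group and the nitroso group, in which N9 is doubly bonded to O5. The methyl group and the nitroso nitrogen are thus separated by the two alkene carbons.

What has to happen to reach `NC([N:9]([O-:5])[CH3:6])=[C:1]=[NH2+]`? The methyl group moves from carbon to nitrogen. C6-N9 forms and C6-C1 breaks. N9-O5 drops to a single bond, and O5 is drawn with a negative formal charge. C1, left with two neighbours, is drawn with two cumulated double bonds, one to carbon and one to a nitrogen that carries the positive formal charge. A neutral molecule without formal charges turns into one drawn with two of them.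

How high is the saddle point for this methyl shift, and how does the product end of the path lie against the reactant end? A convention comes before any energy: what follows is electronic energy at B3LYP-D3(BJ)/def2-SVP in the gas phase wherever nothing else is named, with each barrier counted from the minimum at the reactant end of the path. The saddle point and the minima on both sides were optimised at B3LYP-D3(BJ)/def2-SVP, and every other level is a single point on those structures.

At the geometry's own level the calculation finds a barrier of 81.8 kcal/mol in electronic energy above the minimum at the reactant end of the path at B3LYP-D3(BJ)/def2-SVP in the gas phase. For the two ends of the path it comes to a 32.8 kcal/mol reaction energy in electronic energy between the minima at the two ends of the path at B3LYP-D3(BJ)/def2-SVP in the gas phase.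

What is left when the dispersion term is taken out? The single points yield a barrier of 81.9 kcal/mol in electronic energy above the minimum at the reactant end of the path at B3LYP/def2-SVP//B3LYP-D3(BJ)/def2-SVP in the gas phase. As for the term itself, at B3LYP-D3(BJ)/def2-SVP, in electronic energy, the D3(BJ) dispersion term moves the barrier, counted from the minimum at the reactant end of the path, by 0.0 kcal/mol, which counts as about the same. The accompanying value for the two minima is a 32.4 kcal/mol reaction energy in electronic energy between the minima at the two ends of the path at B3LYP/def2-SVP//B3LYP-D3(BJ)/def2-SVP in the gas phase.

What does the remaining level say of the same methyl shift? Here the computed result is a barrier of 87.8 kcal/mol in electronic energy above the minimum at the reactant end of the path at M06-2X/def2-TZVP//B3LYP-D3(BJ)/def2-SVP in the gas phase, along with a 32.9 kcal/mol reaction energy in electronic energy between the minima at the two ends of the path at M06-2X/def2-TZVP//B3LYP-D3(BJ)/def2-SVP in the gas phase. Set against the geometry's own level, in electronic energy in the gas phase, the change from B3LYP-D3(BJ)/def2-SVP to M06-2X/def2-TZVP//B3LYP-D3(BJ)/def2-SVP raises the barrier, counted from the minimum at the reactant end of the path, by 6.0 kcal/mol.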